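`CCc1ccc[n:1][c:6]1[N:3]=[N+:5]=[N-:2]>>CCc1ccc[n:1]2[c:6]1[n:3][n:5][n:2]2`

`COC(OC)c1ccc[n:1][c:6]1[N:3]=[N+:5]=[N-:2]>>COC(OC)c1ccc[n:1]2[c:6]1[n:3][n:5][n:2]2`

The pair shown is made of two reactions of a single class: each time, from left to right as drawn, an azide-tetrazole ring closure.

The single change between the two structures is one group: the ethyl member bears an ethyl group where the dimethoxymethyl member bears a dimethoxymethyl group. In both members the left-hand side is a pyridine ring with the ring nitrogen N1. C6, bonded to N1, carries the azide chain N3, N5, N2, with a positive formal charge on N5 and a negative one on N2. The right-hand side is a fused bicyclic system without formal charges: a five-membered ring of N1, N2, N5, N3 and C6 shares N1 and C6 with the six-membered ring. The new bond is N1-N2, which joins the end of the chain to the ring nitrogen and closes the five-membered ring. The drawing shows no bond lost. C6-N3, a single bond on the left-hand side, gains double-bond character as part of the new ring. On each side the changed group stands on the ring carbon bonded to C6: next to an atom whose bonds change, and two ring bonds from N1.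

Which member has the lower, that is the more negative, reaction energy is said only for differences above 1.0 kcal/mol; at neither level is a structure relaxed again: reactants and products stand as optimised at B3LYP-D3(BJ)/def2-SVP; either member's reaction energy is a difference between the reactant and the product, each at its lowest located minimum: right-hand side less left-hand side; neither the kind of energy nor the medium changes: each number is an electronic reaction energy in the gas phase.

The ethyl member's reaction energy at B3LYP-D3(BJ)/def2-SVP amounts to -0.3 kcal/mol, the dimethoxymethyl member's to 0.7 kcal/mol, 1.0 kcal/mol from each other: no lower member is named.

At B3LYP-D3(BJ)/def2-TZVP the reaction energy of the ethyl member is -0.4 kcal/mol and that of the dimethoxymethyl member 0.9 kcal/mol, so that the ethyl member lies 1.3 kcal/mol lower.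

Subtracting the ethyl member's reaction energy from the dimethoxymethyl member's gives the energy of a formal exchange: the dimethoxymethyl member's reaction forwards, the ethyl member's backwards.

As the level changes, the ethyl member's reaction energy shifts by -0.1 kcal/mol, the dimethoxymethyl member's by +0.2 kcal/mol; with its sign, the difference is +1.0 kcal/mol before and +1.3 kcal/mol after the change, 0.3 kcal/mol apart.

The count for this class covers 447 pairs built from 391 reactions: this change of level shifts a reaction energy by 0.1 kcal/mol and the difference within a pair by 0.1 kcal/mol, median sizes; in eight pairs out of ten the difference changes by at most 0.3 kcal/mol; for the 162 pairs that can be ranked at B3LYP-D3(BJ)/def2-SVP, the ranking at B3LYP-D3(BJ)/def2-TZVP is the same in 153, reversed in none and too close to call in 9; this pair is one of the pairs counted for the class.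

On a further pair from this class, the difference at B3LYP-D3(BJ)/def2-SVP serves as the estimate at B3LYP-D3(BJ)/def2-TZVP, to within 0.3 kcal/mol eight times out of ten; the lower member stays the lower in 153 of 162 pairs that can be ranked; single reaction energies are shifted no more than differences in this class: 0.1 kcal/mol against 0.1 kcal/mol in the median; what is measured is the change of level, not the error of either level.

This pair: a change of 0.3 kcal/mol in the difference, within the 0.3 kcal/mol that covers eight pairs in ten; the call is too close at B3LYP-D3(BJ)/def2-SVP; at B3LYP-D3(BJ)/def2-TZVP the lower reaction energy belongs to the ethyl member.

How often such an estimate holds was counted on some computed cases of the class; for further cases it may hold less often.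

The reaction energies are better taken from ωB97M-V/def2-TZVP, which on the same geometries gives -6.1 kcal/mol for the ethyl member and -4.8 kcal/mol for the dimethoxymethyl member. In electronic energy the step for the dimethoxymethyl member is therefore downhill, not uphill.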